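Before any number is allowed in, look at what the drawing shows: `O=[C:7]=[CH:1]Cl.CCC[CH:2]=[O:5]>>CCC[C@@H:2]1[C@@H:1](Cl)[C:7](=O)[O:5]1`. In `O=[C:7]=[CH:1]Cl`, C1 carries a chlorine and one hydrogen and is doubly bonded to C7, and C7 is doubly bonded in turn to an oxygen. In `CCC[CH:2]=[O:5]`, C2 carries a propyl chain and one hydrogen and is doubly bonded to O5. Nothing else stands on these four atoms.

The step drawn here, read from left to right, is a [2+2] cycloaddition of a ketene with a carbonyl compound to a beta-lactone.

What has to change can also be read from the drawing. C1-C2 forms and C7-O5 forms; C1-C7 drops to a single bond and C2-O5 drops to a single bond. The drawn product `CCC[C@H]1OC(=O)[C@@H]1Cl` holds a four-membered ring. The chlorine and the propyl chain stay on their carbons, which are now neighbours in that ring.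

What the drawing cannot give is the timing or the height. For those there is at first only what a forecaster expected from the structures. The forecaster reasoned that C7 between its two cumulated double bonds should be strongly electrophilic. O5 would be the nucleophilic end of the carbonyl. The forecaster expected C7-O5 to form before C1-C2. It expected the chlorine on C1 to favour that order by stabilising negative charge through induction. It expected the propyl chain on C2 to stabilise positive character there. The forecaster pictured a short C7-O5 at the saddle and a C1-C2 that would still be long. The forecaster concluded that the transition state would be central. It concluded that the path would run in two stages. The forecaster argued that the barrier would have to pay for distortion of the ketene and, mistakenly, for lost carbonyl conjugation (the aldehyde's carbonyl has a π bond to lose but is not conjugated). It expected the chlorine to lower that barrier somewhat, and it guessed a definite figure for it.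

A forecast is only a sentence until something can be set against it, and whatever is set against it needs a stated footing. The level is B3LYP-D3(BJ)/def2-SVP in the gas phase and the energies are given in electronic energy, unless something else is named; a barrier is counted from the complex of the two partners. Bond orders are Wiberg bond orders in the IAO basis.

The first thing to establish is where the highest point of the path lies, and what the changing bonds look like at it. The transition state comes at 28% of the stretch of the path in which the bonds change. Look at C1-C2 and C7-O5 there: at 28% of the stretch of the path in which the bonds change the electronic energy at B3LYP-D3(BJ)/def2-SVP in the gas phase is 19.5 kcal/mol above the complex of the two partners, with C1-C2 at 2.45 Å (bond order 0.26), C7-O5 at 1.67 Å (0.54).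

How far along is that point, once the bond changes are the yardstick? The blind forecast that the transition state would be central does not hold: judged by how far the bond changes have come, the transition state is early.

Now the height, which nothing in the drawing could supply. The climb comes out as a barrier of 19.5 kcal/mol in electronic energy above the complex of the two partners at B3LYP-D3(BJ)/def2-SVP in the gas phase. Right beside it stands a barrier of 22.2 kcal/mol in electronic energy above the complex of the two partners at ωB97M-V/def2-TZVP//B3LYP-D3(BJ)/def2-SVP in the gas phase. The blind forecast of 27.0 kcal/mol for the barrier in electronic energy above the complex of the two partners at B3LYP-D3(BJ)/def2-SVP in the gas phase lies 7.5 kcal/mol over the calculated value.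

A sceptic still has to ask about the sequence of the two new bonds. What is there to go on? C1-C2 is half changed at 42% of the stretch of the path in which the bonds change, and C7-O5 is half changed at 28% of that stretch. The blind forecast that C7-O5 would change before C1-C2 along the path has the numbers leaning in its favour: they put C7-O5 ahead, though not by enough on every measure for a firm call.

That leaves the form of the whole passage across the saddle point. As for the shape of the path, the forecast that the path would run in two stages does not hold: the path runs in one stage.

One thing remains to check: what the same two bonds look like at the close of the stretch. The calculation places them here: at 100% of the stretch of the path in which the bonds change the electronic energy at B3LYP-D3(BJ)/def2-SVP in the gas phase is 15.4 kcal/mol below the complex of the two partners, with C1-C2 at 1.63 Å (bond order 0.93), C7-O5 at 1.37 Å (1.00). Even so, the point at 100% of that stretch is not the path's end: its energy stands 14.8 kcal/mol above the minimum at the product end of the path. For the whole step the calculation finds a reaction energy in electronic energy between the minima at the two ends of the path at B3LYP-D3(BJ)/def2-SVP in the gas phase that comes to -30.2 kcal/mol.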